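`C[C:4](O)([C-:3]=[NH2+:1])[CH2:6]C#N`

On C4 of the reactant sit a methyl group, a hydroxyl group and a methylene carbon, C6, that carries a cyano group, and next to C4 stands C3, joined to N1: `C[C:4](O)([C-:3]=[NH2+:1])[CH2:6]C#N>>C/[C:4](O)=[C:3](\[NH2:1])[CH2:6]C#N`. A carbon-carbon bond forms, a carbon-carbon bond breaks, a carbon-carbon single bond becomes a double bond and a carbon-nitrogen double bond becomes a single bond: this pattern the step shares with the other members of its class, steps that start from one molecule, all from a public data set, all recomputed at one level. The sorting looks at the changing bonds and at which of them share an atom, at nothing beyond in the molecule; the members hold up to 9 non-hydrogen atoms. The reactant has no ring as drawn. C3 carries the formal negative charge and no hydrogen, and its two neighbours are C4 and N1. N1 carries the formal positive charge and two hydrogens, and it is double-bonded to C3. C4 bears no hydrogen and has four non-hydrogen neighbours. The reacting atoms are C3, C4, C6 and N1. C6 changes partner: C6-C3 forms and C6-C4 breaks. In the same step C4-C3 rises to a double bond and C3-N1 drops to a single bond. At the saddle point C3, C4 and C6 make up a three-membered ring, and N1 lies outside it. The product is a neutral molecule with a new carbon-carbon double bond: C4 now bears the methyl and hydroxyl groups, and C3 bears the amino group and the methylene carbon with its cyano group. One level throughout, B3LYP-D3(BJ)/def2-SVP, gas phase, geometries and harmonic frequencies included; in this class one molecule passes through the saddle point; each barrier is taken from the minimum at the reactant end of the path. Zero-point energy is what a molecule's vibrations keep at absolute zero; a barrier takes in its change from starting point to saddle point. With zero-point energy the barrier of this step reads 30.9 kcal/mol, in electronic energy 33.0 kcal/mol: they differ by the correction, -2.1 kcal/mol. Four in five of 114 counted steps of the class show a correction from -2.2 kcal/mol to -1.3 kcal/mol, median -1.7 kcal/mol; this step's correction lies inside that range. On a further step of the class take 1.7 kcal/mol off the electronic barrier and keep a margin of 0.5 kcal/mol: that held in at least four of five counted steps. On this step the rule predicts 31.3 kcal/mol, the calculation finds 30.9 kcal/mol, 0.4 kcal/mol away, inside the margin.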